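In the dipole `CC1(C)CC(=O)[N-:9][N+:2]1=[CH2:6]`, N9 carries the formal negative charge and is bonded to the carbonyl carbon of the ring. N2 carries the formal positive charge, is bonded to N9 and to the ring carbon with two methyl groups, and holds C6, a methylene end, by a double bond outside the ring. The ring of the dipole has five members. In the partner imine `C/[CH:5]=[N:7]/C`, C5 bears one methyl group and one hydrogen, N7 bears one methyl group, and C5 and N7 are joined by a double bond.

The step as drawn is `CC1(C)CC(=O)[N-:9][N+:2]1=[CH2:6].C/[CH:5]=[N:7]/C>>CC1(C)CC(=O)[N:9]2[N:2]1[CH2:6][C@@H:5](C)[N:7]2C`. Two bonds form, C6-C5 and N9-N7. C6-N2 drops to a single bond, and C5-N7 drops to a single bond. The two methyl groups on the ring carbon, the ring methylene and the carbonyl group take part in none of the bond changes as drawn. The product `C[C@@H]1CN2N(C(=O)CC2(C)C)N1C` has two five-membered rings that share one bond, and both formal charges are gone from it. The path treated here runs through the exo transition state.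

The step drawn here, read from left to right, is a 1,3-dipolar cycloaddition of an azomethine imine to an imine. This way round is one of two ways in which these two partners could add; calculation alone does not settle which way such partners take in an experiment.

What the drawing leaves open is the course of the path: the place and height of its transition state, and the order in which C6-C5 and N9-N7 appear. The setting, unless another is named: electronic energy, B3LYP-D3(BJ)/def2-SVP, the gas phase, with a barrier measured from the complex of the two partners. By bond order is meant the Wiberg bond order in the IAO basis.

The atoms to watch are C6 and C5 on one side, N9 and N7 on the other. At 1% of the stretch of the path in which the bonds change, the electronic energy at B3LYP-D3(BJ)/def2-SVP in the gas phase is 12.2 kcal/mol above the complex of the two partners, with C6-C5 at 2.56 Å (bond order 0.07), N9-N7 at 2.68 Å (0.04).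

Where does the transition state lie? The transition state comes at 40% of the stretch of the path in which the bonds change. How high does it stand? The calculation arrives at a barrier of 28.2 kcal/mol above the complex of the two partners, in electronic energy at B3LYP-D3(BJ)/def2-SVP in the gas phase. Beside it stands a barrier of 32.9 kcal/mol above the complex of the two partners, in electronic energy at ωB97M-V/def2-TZVP//B3LYP-D3(BJ)/def2-SVP in the gas phase.

Which of C6-C5 and N9-N7 has come further at that saddle point? At the transition state, C6-C5 is further along than N9-N7. Do the two bonds change together or one after the other? Along the path C6-C5 changes before N9-N7. The path has a single stage. And how far have the bond changes come at the transition state? Judged by how far the bond changes have come at the transition state, 43% on average (under 40% early, over 60% late), the transition state is central; the per cent of the stretch says where it lies on the way, which is another measure.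

The view now returns to C6-C5 and N9-N7. At 98% of the stretch of the path in which the bonds change, the electronic energy at B3LYP-D3(BJ)/def2-SVP in the gas phase is 11.1 kcal/mol above the complex of the two partners, with C6-C5 at 1.54 Å (bond order 0.96), N9-N7 at 1.56 Å (0.88). At 98% of that stretch the path is not yet at its end: the energy there lies 12.5 kcal/mol above the minimum at the product end of the path. The calculation finds a reaction energy that comes to -1.4 kcal/mol between the minima at the two ends of the path, in electronic energy at B3LYP-D3(BJ)/def2-SVP in the gas phase.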